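In `[CH2:1]=[NH+:8][CH2-:4].O=[N+]([O-])c1cccc([C:3]#[CH:6])c1>>O=[N+]([O-])c1cccc([C:3]2=[CH:6][CH2:1][NH:8][CH2:4]2)c1`, two bonds have to be made, C1-C6 and C4-C3, and none has to break; C1-N8 drops to a single bond and the triple bond C6-C3 drops to a double bond. As drawn, from left to right, this step is a 1,3-dipolar cycloaddition of an azomethine ylide to an alkyne. The ylide is a chain of three heavy atoms: two methylene ends, C1 and C4, stand on N8, which carries one hydrogen. As drawn, C1 is double-bonded to N8, which bears the formal positive charge, while C4 is singly bonded to N8 and bears the formal negative charge. The alkyne is terminal: C6 carries one hydrogen and C3 carries a benzene ring. A nitro group stands on that ring, meta to C3. On the product side stands one molecule, with a five-membered ring of C3, C6, C1, N8 and C4. C3 bears the benzene ring there and C6 one hydrogen, C1 and C4 are methylene groups, and N8 carries one hydrogen and no formal charge. All energies are electronic energies in the gas phase; each reaction energy is taken between the separate, relaxed molecules of the two sides; the geometries come from B3LYP-D3(BJ)/def2-SVP and stay the same at both levels. At B3LYP/def2-SVP this step's reaction energy is -78.5 kcal/mol; at B3LYP-D3(BJ)/def2-SVP it is -84.8 kcal/mol: a shift of -6.3 kcal/mol. Within the class, over 482 counted steps, the median shift is -7.4 kcal/mol, with eight of ten between -9.2 kcal/mol and -6.0 kcal/mol; among those counted, this step lies inside that span. As to a further step of the class, the estimate of the reaction energy at B3LYP-D3(BJ)/def2-SVP is the value at B3LYP/def2-SVP less 7.4 kcal/mol, with a margin of 1.8 kcal/mol, that span's farthest reach from its median; such a margin covers the move from one level to the other and says nothing of the error left at the second. For this step the rule yields -78.5 kcal/mol less 7.4 kcal/mol, that is -85.9 kcal/mol; at B3LYP-D3(BJ)/def2-SVP the calculation gives -84.8 kcal/mol, a gap of 1.1 kcal/mol, inside the margin.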